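Two bonds have to be made in `C[N+:4](=[CH2:1])[N-:3]C(=O)C(F)(F)F.CC(=O)[C:7]#[CH:6]>>CC(=O)[C:7]1=[CH:6][CH2:1][N:4](C)[N:3]1C(=O)C(F)(F)F`: C1-C6 and N3-C7, while C1-N4 drops to a single bond and C6-C7 drops to a double bond. The step drawn here, read from left to right, is a 1,3-dipolar cycloaddition of an azomethine imine to an alkyne. One partner, `[CH2:1]=[N+:4](C)[N-:3]C(=O)C(F)(F)F`, is built on a chain of three heavy atoms, C1, N4 and N3, and it carries two formal charges: N4 is positive and N3 is negative. C1 is a methylene end, doubly bonded to N4. N4 bears a methyl group and is singly bonded to N3. N3 bears a trifluoroacetyl group, a carbonyl carbon that carries a trifluoromethyl group, and it has no hydrogen. The other partner, `[CH:6]#[C:7]C(C)=O`, is a terminal alkyne and a ketone with four carbons. C6 bears one hydrogen and is triply bonded to C7. C7 bears an acetyl group, whose carbonyl carbon is attached directly to the triple bond. The product, `CC(=O)[C:7]1=[CH:6][CH2:1][N:4](C)[N:3]1C(=O)C(F)(F)F`, holds a new five-membered ring of C1, C6, C7, N3 and N4, and no atom in it has a formal charge. C1 is a ring methylene group, C6 is a ring carbon with one hydrogen, and C7 is a ring carbon with the acetyl group. The two ring nitrogens are neighbours, N4 with its methyl group and N3 with its trifluoroacetyl group. Measured from the separated molecules, the two barriers share one level, B3LYP-D3(BJ)/def2-SVP, which also gave geometries and harmonic frequencies; each gas counts as ideal, 1 atm, 298.15 K; in this class two molecules meet at the saddle point. A free energy of activation holds more than the electronic barrier: the changes in zero-point energy and thermal enthalpy, and the entropy change times minus the temperature. In free energy the barrier of this step reads 21.1 kcal/mol, in electronic energy 6.9 kcal/mol: they differ by the correction, +14.2 kcal/mol. At the saddle point the two partners travel and tumble as one body; the free motion that is lost shows in the entropy term, +13.9 kcal/mol by itself. The median of the corrections over 392 counted steps of this class is +13.9 kcal/mol; between +12.7 kcal/mol and +15.4 kcal/mol lie four of five; the step told here lies inside that range. Adding 13.9 kcal/mol to the electronic barrier of each of these steps gave the one in free energy to within 1.5 kcal/mol in at least four cases in five: the margin to keep. Tried on this step: 6.9 kcal/mol and 13.9 kcal/mol add up to 20.8 kcal/mol; the calculation gives 21.1 kcal/mol: 0.3 kcal/mol off, inside the margin.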